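Note to self on this fork: same starting structures, two ways of joining them. The azide is `Clc1ccccc1[N:8]=[N+:4]=[N-:9]` and the alkene is `CO/[CH:1]=[CH:6]/C`. Read the labels off the azide: N8 carries the chlorophenyl ring, N4 is the central nitrogen with the formal plus charge, and N9 is the free terminal nitrogen with the formal minus charge. On the alkene, C1 carries the methoxy group and C6 carries the methyl group. The chain N8, N4, N9 has two ends, the double bond has two carbons, and each end can bond to either carbon. That gives two pairings, and both close a five-membered ring of three nitrogens and two carbons.

Pairing one, the terminal-nitrogen path for short: `Clc1ccccc1[N:8]=[N+:4]=[N-:9].CO/[CH:1]=[CH:6]/C>>CO[C@H:1]1[N:9]=[N:4][N:8](c2ccccc2Cl)[C@@H:6]1C`. N8-C6 forms and N9-C1 forms. The methoxy-bearing carbon ends up bonded to the terminal nitrogen, the methyl-bearing carbon to the aryl-bearing N8, and the ring reads C1, N9, N4, N8, C6 in the product `CO[C@H]1N=NN(c2ccccc2Cl)[C@@H]1C`. Pairing two, the substituted-nitrogen path: `Clc1ccccc1[N:8]=[N+:4]=[N-:9].CO/[CH:1]=[CH:6]/C>>CO[C@@H:1]1[N:8](c2ccccc2Cl)[N:4]=[N:9][C@H:6]1C`. N8-C1 forms and N9-C6 forms. Here the methoxy-bearing carbon is bonded to the substituted nitrogen N8, and the ring reads C1, N8, N4, N9, C6 in the product `CO[C@H:1]1[C@H:6](C)[N:9]=[N:4][N:8]1c1ccccc1Cl`. Shared by both: C1-C6 drops to a single bond, N8-N4 drops to a single bond, and the products as drawn carry no formal charges.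

The questions are the same for both. How far have the two new bonds come at each transition state? Do the two keep pace on each path? What barrier does each path have? Which path does the calculation favour, and by how much? What do the two ring products come to?

Bond progress comes next, and for that, the bond orders are of Wiberg's kind, in the IAO basis, at B3LYP-D3(BJ)/def2-SVP. Take the terminal-nitrogen path. Its reacting atoms form a ring of five atoms at the transition state. N8-C6 has covered 34% of the way to its product bond order at the transition state of the methoxy-bearing carbon at terminal nitrogen path, and N9-C1 has covered 37% of the way to its product bond order. Now the substituted-nitrogen path, again with a ring of five reacting atoms at its transition state. N8-C1 has covered 26% of the way to its product bond order at the transition state of the methoxy-bearing carbon at substituted nitrogen path, and N9-C6 has covered 43% of the way to its product bond order.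

Now the energies. Unless something else is named, an energy here is an electronic energy at ωB97M-V/def2-TZVP on geometries from B3LYP-D3(BJ)/def2-SVP in the gas phase and a barrier is counted from the separated molecules. Both paths start from `[N-]=[N+]=Nc1ccccc1Cl` and `C/C=C/OC`, and one statement carries both barriers: going from the methoxy-bearing carbon at terminal nitrogen path to the methoxy-bearing carbon at substituted nitrogen path lowers the barrier in electronic energy above the separated molecules at ωB97M-V/def2-TZVP//B3LYP-D3(BJ)/def2-SVP in the gas phase by 2.9 kcal/mol, from 20.4 kcal/mol to 17.5 kcal/mol. Verdict for these two: the methoxy-bearing carbon at substituted nitrogen path is favoured over the methoxy-bearing carbon at terminal nitrogen path, of the paths computed. And the two ring products? The reaction energy in electronic energy between the separate, relaxed molecules of the two sides at ωB97M-V/def2-TZVP//B3LYP-D3(BJ)/def2-SVP in the gas phase on the methoxy-bearing carbon at terminal nitrogen path, -32.8 kcal/mol, is higher than that on the methoxy-bearing carbon at substituted nitrogen path, -35.5 kcal/mol.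

What sets the two transition states apart? Start with their place on the path: the transition state is early in both paths. Next, the forming bonds as a pair: the mean share of their change in bond order that the two forming bonds have made at the transition state of the methoxy-bearing carbon at terminal nitrogen path, 35%, and that at the transition state of the methoxy-bearing carbon at substituted nitrogen path, 34%, are about the same. Do the two new bonds keep pace with each other? The synchronicity at the transition state of the methoxy-bearing carbon at substituted nitrogen path, 0.76, is smaller than that at the transition state of the methoxy-bearing carbon at terminal nitrogen path, 0.96. Which bond trails on the substituted-nitrogen path? At the transition state of the methoxy-bearing carbon at substituted nitrogen path, N8-C1 is less advanced than N9-C6. Last check on the two saddle points: the barrier in electronic energy above the separated molecules at B3LYP-D3(BJ)/def2-SVP in the gas phase on the methoxy-bearing carbon at substituted nitrogen path, 11.6 kcal/mol, is lower than that on the methoxy-bearing carbon at terminal nitrogen path, 14.6 kcal/mol.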